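Notes to self, straight off the drawing: the diene `[CH2:2]=[CH:1]/[CH:8]=[CH:6]/Oc1ccccc1` has a phenoxy group on its end carbon C6 and only hydrogens on its other end carbon C2, while the alkyne `[CH:7]#[C:3]C(C)=O` has an acetyl group on C3 and a hydrogen on C7. The whole step as drawn: `c1ccc(O/[CH:6]=[CH:8]/[CH:1]=[CH2:2])cc1.CC(=O)[C:3]#[CH:7]>>CC(=O)[C:3]1=[CH:7][C@H:6](Oc2ccccc2)[CH:8]=[CH:1][CH2:2]1`.

As drawn, from left to right, this step is a Diels-Alder reaction with an alkyne as the dienophile. Turning an acyl group about its bond to the alkyne carbon can give more than one saddle point, and only one of them is given here, so its barrier is not shown to be the lowest; in a check of twelve reactions of ester and ketone alkynes (b3lyp-d3bj with def2-svp, three starts each, one group turned) two or three were found, the next about as high as the lowest on ten.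

The left side holds two separate molecules. One is an open chain of four carbons, C6, C8, C1 and C2, with double bonds C6-C8 and C1-C2 joined by the single bond C8-C1. C6-C8 is drawn trans, and C6 is tied through oxygen to a phenyl ring. The other is a methyl ketone whose carbonyl carbon is attached to C3 of the triple bond C3-C7. The right side holds one molecule, a six-membered carbon ring that reads C3, C7, C6, C8, C1, C2. Two bonds form: C2-C3 and C6-C7. C1-C8 rises to a double bond, while C2-C1 and C8-C6 each drop to a single bond. C3-C7, triple on the left, is a double bond on the right. No pair of bonded atoms comes apart. The acetyl group now stands on a ring carbon of the C3-C7 double bond. C6 now carries four different groups, namely hydrogen, the phenoxy oxygen, C7 and C8, and it is drawn with one configuration.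

Each reaction energy is taken between the separate, relaxed molecules of the two sides; the comparison is of electronic energies in the gas phase; one set of geometries, optimised at B3LYP-D3(BJ)/def2-SVP, serves both levels. This step's reaction energy reads -58.3 kcal/mol at B3LYP/def2-SVP and -67.0 kcal/mol at B3LYP-D3(BJ)/def2-SVP: the reaction energy shifts by -8.7 kcal/mol. Within the class, over 393 counted steps, the shift has its median at -9.3 kcal/mol; -11.8 kcal/mol to -7.0 kcal/mol holds eight of ten; this step is among those counted and lies inside that span. For a further step of this class, take 9.3 kcal/mol off the value at B3LYP/def2-SVP, and the result estimates that step's reaction energy at B3LYP-D3(BJ)/def2-SVP, usually to within 2.5 kcal/mol, as far as that span reaches from the median; it is the shift's spread that the margin measures: how near either level comes to the true value is another matter. This step by the rule: -58.3 kcal/mol less 9.3 kcal/mol comes to -67.6 kcal/mol; at B3LYP-D3(BJ)/def2-SVP the calculation gives -67.0 kcal/mol; the difference, 0.6 kcal/mol, is inside the margin; taken over unchanged, the value at B3LYP/def2-SVP would lie 8.7 kcal/mol from the one at B3LYP-D3(BJ)/def2-SVP.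

How often such an estimate holds was counted on some computed cases of the class; for further cases it may hold less often.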